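Start with what sits on the reacting atoms: `C[Si](C)(C)[N:4]=[N+:7]=[N-:9].Clc1cccc([C:8]#[CH:5])c1>>C[Si](C)(C)[n:4]1[n:7][n:9][cH:5][c:8]1-c1cccc(Cl)c1`. You can read it straight off the drawing. N4 carries a trimethylsilyl group, C8 carries a chlorophenyl ring with its chlorine meta to the alkyne, and C5 carries a hydrogen. Two new bonds must form, N4-C8 and N9-C5, so the product is a ring of five atoms with the silyl group and the aryl ring on neighbouring atoms. The step drawn here, read from left to right, is a 1,3-dipolar cycloaddition of an azide to an alkyne.

What would you expect from the structures alone? The forecaster reasoned that the groups had small effects on the two partners. It expected the silyl group beside the aryl ring to push the barrier up. The forecaster reasoned that the alkyne's pi bond and the azide's cumulated pi system were being traded for two sigma bonds and a triazole ring. It expected that exchange to run strongly downhill.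

So how high is the climb? What follows is electronic energy at ωB97M-V/def2-TZVP on geometries from B3LYP-D3(BJ)/def2-SVP in the gas phase, with each barrier counted from the separated molecules, wherever nothing else is named. At the saddle point the reacting atoms form a ring of five atoms. The calculation gives a barrier of 20.1 kcal/mol above the separated molecules, in electronic energy at ωB97M-V/def2-TZVP//B3LYP-D3(BJ)/def2-SVP in the gas phase. The blind forecast of 25.0 kcal/mol for the barrier in electronic energy above the separated molecules at ωB97M-V/def2-TZVP//B3LYP-D3(BJ)/def2-SVP in the gas phase proved 4.9 kcal/mol too high.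

Now you change the kind of energy, one term at a time. The first correction brings a barrier of 20.8 kcal/mol above the separated molecules, in electronic energy with zero-point energy at ωB97M-V/def2-TZVP//B3LYP-D3(BJ)/def2-SVP in the gas phase. Next comes a barrier of 20.5 kcal/mol above the separated molecules, in enthalpy at ωB97M-V/def2-TZVP//B3LYP-D3(BJ)/def2-SVP in the gas phase. Turn to free energy and you meet a barrier of 34.5 kcal/mol above the separated molecules, in free energy (harmonic, 1 atm) at ωB97M-V/def2-TZVP//B3LYP-D3(BJ)/def2-SVP in the gas phase.

What about the soft vibrations? The treatment of low modes after Grimme gives each vibration an entropy between that of a harmonic oscillator and that of a free rotor, closer to the rotor the softer the vibration, while zero-point energy and enthalpy stay harmonic. With it you find a barrier of 35.5 kcal/mol above the separated molecules, in free energy (low modes after Grimme, 1 atm) at ωB97M-V/def2-TZVP//B3LYP-D3(BJ)/def2-SVP in the gas phase. Change the standard state and the harmonic treatment shows a barrier of 32.6 kcal/mol above the separated molecules, in free energy (harmonic, 1 M) at ωB97M-V/def2-TZVP//B3LYP-D3(BJ)/def2-SVP in the gas phase. The Grimme treatment then shows a barrier of 33.6 kcal/mol above the separated molecules, in free energy (low modes after Grimme, 1 M) at ωB97M-V/def2-TZVP//B3LYP-D3(BJ)/def2-SVP in the gas phase.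

Now keep the geometries and change the level. One set of structures, the saddle point and the minima on both sides as optimised at B3LYP-D3(BJ)/def2-SVP, gives a barrier in electronic energy above the separated molecules in the gas phase of 13.5 kcal/mol at B3LYP-D3(BJ)/def2-SVP, 23.7 kcal/mol at B3LYP/6-31G(d), 12.6 kcal/mol at B3LYP-D3(BJ)/6-31G(d), 19.2 kcal/mol at ωB97X-D/6-311+G(d,p) and 20.1 kcal/mol at ωB97M-V/def2-TZVP. How far does each one move from the geometry's own level? In electronic energy in the gas phase, the change from B3LYP-D3(BJ)/def2-SVP to B3LYP/6-31G(d)//B3LYP-D3(BJ)/def2-SVP raises the barrier, counted from the separated molecules, by 10.2 kcal/mol. Next, in electronic energy in the gas phase, the change from B3LYP-D3(BJ)/def2-SVP to B3LYP-D3(BJ)/6-31G(d)//B3LYP-D3(BJ)/def2-SVP moves the barrier, counted from the separated molecules, by 0.9 kcal/mol: the two values count as about the same. Finally, in electronic energy in the gas phase, the change from B3LYP-D3(BJ)/def2-SVP to ωB97X-D/6-311+G(d,p)//B3LYP-D3(BJ)/def2-SVP raises the barrier, counted from the separated molecules, by 5.7 kcal/mol.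

Where does the step lead? The step has a reaction energy of -60.3 kcal/mol between the minima at the two ends of the path, in electronic energy at ωB97M-V/def2-TZVP//B3LYP-D3(BJ)/def2-SVP in the gas phase. It also has a reaction energy of -57.2 kcal/mol between the minima at the two ends of the path, in electronic energy at B3LYP-D3(BJ)/def2-SVP in the gas phase. Next comes a reaction energy of -66.5 kcal/mol between the separate, relaxed molecules of the two sides, in electronic energy at ωB97M-V/def2-TZVP//B3LYP-D3(BJ)/def2-SVP in the gas phase. The blind forecast of -60.0 kcal/mol for the reaction energy in electronic energy between the separate, relaxed molecules of the two sides at ωB97M-V/def2-TZVP//B3LYP-D3(BJ)/def2-SVP in the gas phase proved 6.5 kcal/mol too high.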